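Which bonds have to be made and broken in this step, `COC(OC)[C:4]1=[C:7](c2ccccc2)[O:5][C:8](=[O:3])[C:9]1=[O:10]>>COC(OC)[C:4]([C:7](c1ccccc1)=[O:5])=[C:9]=[O:10].[C-:8]#[O+:3]`?

The two bonds that have to break are O5-C8 and C8-C9, and no bond forms between atoms that were apart in the reactant.

The step drawn here, read from left to right, is a loss of carbon monoxide from a furan-2,3-dione to an alpha-oxoketene.

Take the reactant patiently, atom by atom, with its labels in view: `COC(OC)[C:4]1=[C:7](c2ccccc2)[O:5][C:8](=[O:3])[C:9]1=[O:10]`. Its ring has five atoms. Going round, they are C4, C7, O5, C8 and C9, and C9 is joined back to C4. O5 is the one ring oxygen, and it links C7 to C8. C8 carries O3 as a carbonyl oxygen, and its three neighbours are O5, O3 and C9. C9 carries O10 as a second carbonyl oxygen, and the two carbonyl carbons C8 and C9 sit side by side in the ring. The ring's one carbon-carbon double bond joins C4 and C7. C7 bears the phenyl group. C4 bears the dimethoxymethyl group, a carbon with two methoxy groups and one hydrogen. Neither substituent takes part in any bond change.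

With O5-C8 and C8-C9 broken, the ring is open, and C8 leaves with O3 as carbon monoxide, `[C-:8]#[O+:3]`, in which C8-O3 rises to a triple bond. The other product, `COC(OC)[C:4](=[C:9]=[O:10])[C:7](=[O:5])c1ccccc1`, has no ring apart from its phenyl group. In it, O5-C7 rises to a double bond, giving a ketone carbonyl at C7. C4-C7 drops to a single bond, and C9-C4 rises to a double bond. C9 now stands between two double bonds, one to C4 and one to O10.

Electronic energies in the gas phase, barriers from the reactant at its lowest located minimum; both levels on geometries from B3LYP-D3(BJ)/def2-SVP.

This step's barrier is 32.1 kcal/mol at M06-2X/def2-TZVP and 31.2 kcal/mol at ωB97M-V/def2-TZVP: it moves by -0.9 kcal/mol.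

For that change the class's median is -1.0 kcal/mol over 219 steps computed alike; eight of ten lie between -1.5 kcal/mol and -0.4 kcal/mol; this step lies inside that span.

A next step of this class computed alike: its barrier at M06-2X/def2-TZVP plus the class's median, give or take 0.6 kcal/mol, is what to expect at ωB97M-V/def2-TZVP: it held in eight of ten or more of these steps.

This step's own sum, 31.1 kcal/mol, misses its barrier at ωB97M-V/def2-TZVP by 0.1 kcal/mol: within the allowance.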